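Which groups sit on and next to the reacting atoms in `CN(C)C(=O)[C@H:2]([C:9]#[CH:6])[O:5][CH:4]=[CH2:7]>>CN(C)C(=O)[CH:2]=[C:9]=[CH:6][CH2:7][CH:4]=[O:5]`? On the left, C2 is a stereocentre with four different partners: one hydrogen, the carbonyl carbon of a dimethylamide group, the alkyne carbon C9 and the ether oxygen O5. The alkyne is terminal: C9 is triply bonded to C6, and C6 carries a hydrogen. O5 links C2 to a vinyl group, in which C4 bears one hydrogen and is doubly bonded to the methylene end C7. Neither drawn molecule holds a ring.

The step drawn here, read from left to right, is a propargyl Claisen-type [3,3]-sigmatropic rearrangement to an allene.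

Which bonds change? C7-C6 forms, joining the methylene end of the vinyl group to the alkyne terminus. O5-C2 breaks, parting the oxygen from the carbon that bears the amide. The other four bonds stay in place and change their order: C4-O5 rises to a double bond, C7-C4 drops to a single bond, C2-C9 rises to a double bond, and C9-C6 drops from a triple to a double bond.

What shape do the reacting atoms take at the saddle point? C2, C9, C6, C7, C4 and O5 form a ring of six atoms there, with the amide carbonyl group s-cis to the forming C2-C9 double bond. The dimethylamide group is not among these atoms.

What is new in the product? C2, C9 and C6 now make an allene with C9 between the other two, and C2 bears the dimethylamide group and its hydrogen. C6 bears its hydrogen and the methylene carbon C7, and C4 closes the chain as an aldehyde carbon.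

On geometries from B3LYP-D3(BJ)/def2-SVP throughout: electronic energies in the gas phase, with barriers from the reactant at its lowest located minimum. 27.9 kcal/mol at B3LYP-D3(BJ)/def2-SVP, 26.4 kcal/mol at B3LYP-D3(BJ)/def2-TZVP: this step's barrier moves by -1.5 kcal/mol between the two. Of its class 112 steps are computed alike: for them that move has a median of -1.1 kcal/mol, and eight of ten lie between -1.8 kcal/mol and +0.3 kcal/mol: this step lies inside that span. The barrier at B3LYP-D3(BJ)/def2-SVP with the class's median added came within 1.4 kcal/mol of the barrier at B3LYP-D3(BJ)/def2-TZVP in eight of ten or more of these steps: allow for as much on a next step of the class. For this step the sum is 26.8 kcal/mol and the barrier at B3LYP-D3(BJ)/def2-TZVP 26.4 kcal/mol: 0.4 kcal/mol apart, within the allowance.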